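`Br[C:3]#[N+:8][O-:4].c1coc([C:7]#[N:9])n1`

Note for later: one saddle point, several numbers called the barrier.

Start with the structures. C3 carries a bromine and is triple-bonded to N8, which has a formal positive charge and carries O4 with the formal negative charge. In the other molecule, an oxazole ring sits on C7, which is triple-bonded to N9. That ring is attached through its carbon between the ring oxygen and the ring nitrogen, so both of those heteroatoms are close to the nitrile carbon.

The reaction as drawn: `Br[C:3]#[N+:8][O-:4].c1coc([C:7]#[N:9])n1>>Br[c:3]1[n:8][o:4][c:7](-c2ncco2)[n:9]1`

The step drawn here, read from left to right, is a 1,3-dipolar cycloaddition of a nitrile oxide to a nitrile.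

Two bonds form, C3-N9 and O4-C7. The bromine stays on C3 and the oxazole ring stays on C7, and the atoms C3, N8, O4, C7 and N9 close a ring of five atoms.

What needs pinning down: how high is the saddle point between these two ends? And which number is meant when somebody says "the barrier"? How far does it move when the method changes on the same structures? Does a surrounding medium move it?

For these notes, energies are given in electronic energy at ωB97M-V/def2-TZVP//B3LYP-D3(BJ)/def2-SVP in the gas phase, unless something else is named, and a barrier is counted from the separated molecules. This step has a barrier in electronic energy above the separated molecules at ωB97M-V/def2-TZVP//B3LYP-D3(BJ)/def2-SVP in the gas phase that comes to 12.5 kcal/mol.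

Now keep the structures and change only the method used for the energy. Side by side, on the geometries optimised at B3LYP-D3(BJ)/def2-SVP, the saddle point's and those of the minima on both sides, the barrier in electronic energy above the separated molecules in the gas phase comes to 9.4 kcal/mol at B3LYP-D3(BJ)/def2-SVP, 11.4 kcal/mol at B3LYP/6-31G(d), 6.9 kcal/mol at B3LYP-D3(BJ)/6-31G(d), 15.9 kcal/mol at M06-2X/def2-TZVP and 12.5 kcal/mol at ωB97M-V/def2-TZVP. Each of these numbers belongs to one and the same saddle point.

Next come the shifts, each taken against the level that produced the geometries. One comparison drops the dispersion correction and swaps the basis set: going from B3LYP-D3(BJ)/def2-SVP to B3LYP/6-31G(d)//B3LYP-D3(BJ)/def2-SVP, in electronic energy in the gas phase, raises the barrier, counted from the separated molecules, by 2.0 kcal/mol. Another keeps the functional with its dispersion correction and swaps the basis set: going from B3LYP-D3(BJ)/def2-SVP to B3LYP-D3(BJ)/6-31G(d)//B3LYP-D3(BJ)/def2-SVP, in electronic energy in the gas phase, lowers the barrier, counted from the separated molecules, by 2.5 kcal/mol. The third moves to a different functional and a different basis set: going from B3LYP-D3(BJ)/def2-SVP to M06-2X/def2-TZVP//B3LYP-D3(BJ)/def2-SVP, in electronic energy in the gas phase, raises the barrier, counted from the separated molecules, by 6.5 kcal/mol.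

The medium comes last. The calculation has two solvents, each with two continuum models. For the polarizable conductor treatment of the first solvent, going from the gas phase to a conductor-like polarizable continuum model of acetonitrile at B3LYP-D3(BJ)/def2-SVP, in electronic energy, raises the barrier, counted from the separated molecules, by 2.6 kcal/mol. With its other model, going from the gas phase to the SMD (solvation model based on density) continuum model of acetonitrile at B3LYP-D3(BJ)/def2-SVP, in electronic energy, raises the barrier, counted from the separated molecules, by 1.8 kcal/mol. Turning to the second solvent, going from the gas phase to a conductor-like polarizable continuum model of toluene at B3LYP-D3(BJ)/def2-SVP, in electronic energy, raises the barrier, counted from the separated molecules, by 1.4 kcal/mol. Its other model completes the set: going from the gas phase to the SMD (solvation model based on density) continuum model of toluene at B3LYP-D3(BJ)/def2-SVP, in electronic energy, raises the barrier, counted from the separated molecules, by 1.1 kcal/mol.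

Where does the step lead, once the new ring is closed?

The step shows a -54.6 kcal/mol reaction energy in electronic energy between the minima at the two ends of the path at B3LYP-D3(BJ)/def2-SVP in the gas phase.

The ring closure carries a -61.3 kcal/mol reaction energy in electronic energy between the minima at the two ends of the path at ωB97M-V/def2-TZVP//B3LYP-D3(BJ)/def2-SVP in the gas phase.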